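Let us take this case from the side of somebody who has no computer. What could the forecaster see? Only the drawn structures, the list of bonds that change, the level and the medium. What could it not see? Any number of the calculation.

Here is the reaction as drawn: `C[CH3:8].N[C:4](O)=[O:7]>>C[CH2:8][C:4](N)(O)[OH:7]`. You have ethane, `C[CH3:8]`, and a second molecule, `N[C:4](=[O:7])O`, whose carbon C4 carries an amino group, a hydroxyl group and a doubly bonded oxygen O7. The product is one molecule, `C[CH2:8][C:4](N)(O)[OH:7]`. Compare the two sides. C8-C4 forms. H8-O7 forms. C8-H8 breaks. C4-O7 drops to a single bond. The four reacting atoms C8, H8, O7 and C4 make a ring of four atoms at the transition state.

How did the forecaster reason from there? The forecaster argued that the carbon-hydrogen bond of ethane is strong and non-polar, and that no neighbouring group would stabilise any charge on the carbon as the hydrogen detaches. It reasoned that the four-membered arrangement should align the orbitals poorly. The forecaster thought that the amino and hydroxyl groups feed lone-pair density into the carbonyl group, so that the carbonyl carbon should be a reluctant partner for the incoming alkyl carbon. With no activating group anywhere, the forecaster expected a very high barrier.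

And the geometry? The forecaster judged that carbon is a poor giver of hydrogen, and that the oxygen would accept well only once the carbonyl group has pyramidalised. It therefore expected a considerably lengthened carbon-hydrogen bond beside an oxygen-hydrogen bond that would still be stretched. From that balance the forecaster concluded that the transition state should be central.

Now set the saddle point beside these thoughts. The calculation gives 2.28 Å for C8-C4 and 1.15 Å for H8-O7 and 1.56 Å for C8-H8 at the transition state. To say how far each bond has changed you need a convention: the bond orders are of Wiberg's kind, in the IAO basis and the charges are IAO charges, at B3LYP-D3(BJ)/def2-SVP on the data set's geometries. On the breaking bond, C8-H8 has made 71% of its change in bond order at the transition state. On the two forming bonds, H8-O7 has made 53% of its change in bond order, and C8-C4 has made 29% of its change in bond order. The carbon-carbon bond can be compared with each of the others: at the transition state, C8-C4 is less advanced than H8-O7, and at the transition state, C8-C4 is less advanced than C8-H8. For the three as a group, on average the three forming and breaking bonds stand at 51% of their change in bond order at the transition state. How is the charge spread over the ring? The calculation puts a charge of -0.56 e on C8 and a charge of 0.32 e on H8, and across from them a charge of -0.59 e on O7 and a charge of 0.61 e on C4.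

How high is the saddle point? Before any energy, the convention: the level is B3LYP-D3/TZVP in the gas phase and the energies are given in electronic energy, unless something else is named; a barrier is counted from the separate reactants, each as the data set optimised it on its own. The saddle point and the energies, at B3LYP-D3/TZVP, come from the RGD1 data set, which assigned the saddle point to this reaction with a trained classifier and reports no path followed from it at a DFT level; ours, on the data set's geometries, are the bond orders and charges, at B3LYP-D3(BJ)/def2-SVP. With that said, the calculation gives a barrier of 75.4 kcal/mol in electronic energy at B3LYP-D3/TZVP in the gas phase (above the separate reactants, each as the data set optimised it on its own). For the two sides of the reaction it gives a reaction energy in electronic energy at B3LYP-D3/TZVP in the gas phase (between the molecules of the two sides, each as the data set optimised it on its own) that comes to 7.3 kcal/mol. For the way back it gives a reverse barrier in electronic energy at B3LYP-D3/TZVP in the gas phase (above the product as the data set optimised it on its own) that comes to 68.1 kcal/mol.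

Now the verdicts, item by item. On the barrier: the blind forecast of 75.0 kcal/mol for the barrier in electronic energy at B3LYP-D3/TZVP in the gas phase (above the separate reactants, each as the data set optimised it on its own) was 0.4 kcal/mol too low, which counts as a hit. On the oxygen-hydrogen distance: the blind forecast of 1.30 Å for H8-O7 at the transition state was 0.15 Å too long, which counts as a hit. On the carbon-hydrogen distance: the forecast of 1.42 Å for C8-H8 was 0.14 Å too short, which counts as a hit. On the position of the transition state: the blind forecast that the transition state would be central holds: this is a central transition state. A second calculation, at the more reliable ωB97M-V/def2-TZVP//B3LYP-D3(BJ)/def2-SVP and with each molecule at its lowest located minimum, gives this step a forward barrier of 83.4 kcal/mol.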